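`CC(C)(C)[C@H:9]([CH:8]=[CH2:7])[N+:6](C)(C)[O-:3]>>CC(C)(C)/[CH:9]=[CH:8]/[CH2:7][O:3][N:6](C)C`

`CC[C@H:9]([CH:8]=[CH2:7])[N+:6](C)(C)[O-:3]>>CC/[CH:9]=[CH:8]/[CH2:7][O:3][N:6](C)C`

Each of the two reactions drawn here, read from left to right, is a [2,3]-Meisenheimer rearrangement of an allylic amine oxide.

The single change between the two structures is the group on C9: a tert-butyl group in the tert-butyl member and an ethyl group in the ethyl member. Everything else in the two reactants is the same. Each is an amine oxide in which N6 carries a formal positive charge and is bonded to two methyl groups, to the formally negative O3 and to C9. C9 is a stereocentre bearing one hydrogen, the varied group and N6, and it is also bonded to C8, which is joined by a double bond to the terminal methylene carbon C7. The reacting atoms therefore make up the chain O3, N6, C9, C8, C7. In both members, C7-O3 forms between the two ends of this chain and C9-N6 breaks. C7-C8 drops to a single bond, and C8-C9 rises to a double bond. The varied group thus sits directly on a reacting atom, one that loses a bond. Each product is a neutral open-chain hydroxylamine ether: N6 keeps its two methyl groups and is bonded to O3, which is bonded to C7. The varied group stands on the alkene carbon C9, drawn trans to C7.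

Electronic energy and the gas phase apply to every barrier here; both levels use one set of geometries, optimised at B3LYP-D3(BJ)/def2-SVP; two barriers that lie 1.0 kcal/mol or less apart count as too close to call; the two barriers have the same kind of zero: the reactant at its lowest located minimum.

The tert-butyl member comes to a barrier of 9.6 kcal/mol at B3LYP-D3(BJ)/def2-SVP, the ethyl member to one of 10.6 kcal/mol; with 1.0 kcal/mol between the two, the barriers are too close to call.

For the tert-butyl member the barrier at B3LYP-D3(BJ)/def2-TZVP is 9.7 kcal/mol, for the ethyl member it is 13.1 kcal/mol, a gap of 3.4 kcal/mol with the tert-butyl member as the lower.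

Set against B3LYP-D3(BJ)/def2-SVP, B3LYP-D3(BJ)/def2-TZVP moves the tert-butyl member's barrier by +0.1 kcal/mol and the ethyl member's by +2.5 kcal/mol; the ethyl member's barrier less the tert-butyl member's makes a gap of +1.0 kcal/mol before the change and of +3.4 kcal/mol after, a move of 2.4 kcal/mol.

For the 196 pairs counted in this class, which 103 reactions make up, by size, the median move is 2.4 kcal/mol for a barrier and 0.5 kcal/mol for a gap, and eight gaps of ten move by 1.2 kcal/mol or less; taken over the 110 pairs whose gap is called at B3LYP-D3(BJ)/def2-SVP: the same order at B3LYP-D3(BJ)/def2-TZVP in 96, the other order in none, too close to call in 14; this pair is among those counted.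

With a further pair of the class in view, the gap at B3LYP-D3(BJ)/def2-TZVP is estimated as the gap at B3LYP-D3(BJ)/def2-SVP, plus or minus 1.2 kcal/mol in eight cases of ten; the barriers themselves move at least twice as far: 2.4 kcal/mol in the median against 0.5 kcal/mol; these numbers are on the change of level alone, not on how true either level is.

Here the gap moves by 2.4 kcal/mol, which is beyond the allowance of 1.2 kcal/mol; the order of the two is too close to call at B3LYP-D3(BJ)/def2-SVP and called at B3LYP-D3(BJ)/def2-TZVP, with the tert-butyl member the lower.

How often such an estimate holds was counted on some computed cases of the class; for further cases it may hold less often.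

With the geometries unchanged, a better level, ωB97M-V/def2-TZVP, gives barriers of 16.0 kcal/mol for the tert-butyl member and 21.1 kcal/mol for the ethyl member.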